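`N(C(c1n[nH]nn1)=O)c1cc(C)cc(OC(=O)C)[c:2]1[O-:5].c1cc(ccc1F)[CH2:4][Br:9]`

Student: When the substrate meets the fluorobenzyl bromide, what does the transition state look like, and how high is it?

Tutor: Let us sharpen that into one question: at the transition state, how much of O5-C4 is present, and how much of C4-Br9 remains? We can only approach that from the drawing, so here it is: `N(C(c1n[nH]nn1)=O)c1cc(C)cc(OC(=O)C)[c:2]1[O-:5].c1cc(ccc1F)[CH2:4][Br:9]>>N(C(c1n[nH]nn1)=O)c1[c:2](c(OC(C)=O)cc(c1)C)[O:5][CH2:4]c1ccc(cc1)F.[Br-:9]`

As drawn, the step is a halide displacement at carbon by an aryloxide.

Now read the two sides slowly. In the substrate, O5 carries the formal negative charge and is bonded to the ring carbon C2. The two ring carbons next to C2 carry substituents of their own: one bears the oxygen of an acetate ester, the other bears the nitrogen of an amide. The carbonyl carbon of that amide is attached to a five-membered ring with four nitrogens. In the bromide, C4 is a methylene carbon bonded to Br9 and to a benzene ring, and that ring carries fluorine at the opposite position. Comparing the two sides, O5-C4 forms and C4-Br9 breaks. In the product, O5 is bonded to both C2 and C4, and Br9 stands alone as bromide.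

So what do the three pictures show? Take the bond that breaks, then the saddle point. The computed reactant has C4-Br9 of length 1.97 Å at the reactant end of the path. The saddle point shows lengths of 2.07 Å for O5-C4 and 2.42 Å for C4-Br9 at the saddle. Against those lengths stands O5-C4 at 1.46 Å at the product end.

What angle do the three atoms O5, C4 and Br9 make at the transition state? The optimised structure shows an angle O5-C4-Br9 of 168° at the transition state.

Now for our sharpened question, which needs bond orders. For these numbers, Wiberg bond orders and charges stem from GFN2-xTB. The saddle point has an O5-C4 bond order of 0.28 at the saddle point and a C4-Br9 bond order of 0.50.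

What about C2-O5, the bond that joins the ring to the oxygen? Here the calculation yields a C2-O5 bond order of 1.29.

Which partner gives electrons to the other? In the calculation, the substrate has given up charge at the transition state, and the fluorobenzyl bromide has taken up charge at the transition state.

That leaves your last question: how high is it?

Structures and energies are those of the neural network potential OrbMol v2.

For the energies, gas-phase free energy (1 atm, 298 K, low modes treated after Grimme) is meant, measured from the complex of both partners, unless noted.

This step has a barrier of 13.4 kcal/mol. The path began from a single starting conformer. The potential was built to copy ωB97M-V/def2-TZVPD.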